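Student: Given only the drawn structures, how high a barrier and what kind of transition state could one estimate for this step, and what does the calculation give?

The forecaster saw the two reactants, `O[CH3:9]` and `C=[C:7]=[C:4](C)[CH:1]=[CH2:2]`, the product `C=[C:7](/[C:4](C)=[CH:1]\[CH3:2])[CH2:9]O`, and the list of bonds that change. It saw none of the computed lengths, bond orders or energies. Let me read the drawings with you before we come to its reasoning.

In the reactants H9 is bonded to C9, the carbon that carries the hydroxyl group. The other reactant has a chain in which C7 is doubly bonded to C4, C4 carries a methyl group and is singly bonded to C1, and C1 is doubly bonded to C2. In the product the former H9 sits on C2, and C9 is bonded to C7. Between the two drawings C9-H9 breaks, C2-H9 forms and C9-C7 forms. C7-C4 drops to a single bond, C4-C1 rises to a double bond, and C2-C1 drops to a single bond. The reacting atoms H9, C9, C7, C4, C1 and C2 form a ring of six atoms at the transition state.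

Now the reasoning from the structures alone. The forecaster reasoned that the alcohol has only a strong carbon-hydrogen sigma bond to offer, and that this bond would have to be broken with little help. It thought the hydroxyl group would ease the release of the hydrogen only slightly. It thought the methyl group would add only a slight stabilisation of the carbon chain. The forecaster concluded that the barrier should be high, above what it would expect of ordinary reactions of this type. On the look of the transition state, the forecaster argued that a strongly energy-releasing reaction with heavy bond reorganisation should have a central one. It pictured the hydrogen as shared about evenly between its two carbons, so that the new bond to hydrogen would be stretched. It expected the new carbon-carbon bond to be only partially formed.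

The RGD1 data set reports no path followed from this saddle point at a DFT level; it assigned the saddle point to this reaction with a trained classifier. The saddle point and the energies are the set's: electronic energies at B3LYP-D3/TZVP in the gas phase, each side as the set optimised it, each molecule on its own. Ours, at B3LYP-D3(BJ)/def2-SVP on the set's geometries, are the bond orders (Wiberg, IAO basis) and the IAO charges.

Take the geometry of the saddle point, beginning with the hydrogen. The optimised structure has C2-H9 at 1.24 Å at the transition state, and the forecast of 1.40 Å for C2-H9 is 0.16 Å longer than the calculated value. The bond that H9 gives up appears as C9-H9 at 1.59 Å. The hydrogen is thus shared less evenly than the forecaster pictured, lying closer to C2 than to C9. The two carbon atoms that are to be joined come next, and the saddle point shows C9-C7 at 2.56 Å. On this distance: the forecast of 2.15 Å for C9-C7 is 0.41 Å shorter than the calculated value.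

The bond orders describe the same picture in another currency. For the two new bonds, the bond order of C2-H9 at the transition state, 0.62, is larger than that of C9-C7, 0.29. As shares of each bond's change between reactant and product: C2-H9 has made 66% of its change in bond order at the transition state, and C9-H9 has made 68% of its change in bond order. For the carbon-carbon bond, C9-C7 has made 30% of its change in bond order. Within the carbon chain the calculation finds C7-C4 with a bond order of 1.48, C4-C1 with a bond order of 1.38 and C2-C1 with a bond order of 1.29. The question of where the transition state stands between the two sides needs a single figure: on average the three forming and breaking bonds stand at 54% of their change in bond order. The blind forecast that the transition state would be central holds: the transition state is central.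

That leaves the energies. For the step as a whole the data set has a reaction energy of -30.3 kcal/mol. The way back has a reverse barrier of 79.8 kcal/mol above the product. In the forward direction the climb comes out as a barrier above the separate reactants that comes to 49.5 kcal/mol; the blind forecast of 50.0 kcal/mol for the barrier lies 0.5 kcal/mol over the calculated value and counts as a hit.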